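`CC(C)(C)[C@H]1C[C@H:5]2[N:6]=[N:3][C@:8]1(C)[N:1]=[N:7]2`

C8-N1 and N7-C5 are the two bonds to look for in the reaction as drawn, `CC(C)(C)[C@H]1C[C@H:5]2[N:6]=[N:3][C@:8]1(C)[N:1]=[N:7]2>>CC(C)(C)[C@H]1C[CH:5]=[N:6][N:3]=[C:8]1C.[N:7]#[N:1]`. The step drawn here, read from left to right, is a retro-Diels-Alder loss of dinitrogen from the bridged adduct of an azine and an alkene or allene. The reactant is a bicycle with C5 and C8 as its bridgehead carbons. Three bridges of two atoms each span them: the nitrogen pair N6 and N3, the nitrogen pair N1 and N7, and a carbon pair made of a methylene and a ring carbon that bears the tert-butyl group. Each nitrogen pair is joined by a double bond. C8 bears a methyl group and C5 a hydrogen. The product side holds two molecules. One is dinitrogen, built from N7 and N1. The other is a monocycle of six ring atoms, four carbons and two nitrogens. C8-N1 breaks and N7-C5 breaks, and the drawing marks no bond that forms between atoms previously apart. N1-N7 rises to a triple bond. C8-N3 rises to a double bond, as does C5-N6, and N6-N3 drops to a single bond. C5 and C8 are both stereocentres in the reactant as drawn, and the one stereocentre of the ring product is the carbon with the tert-butyl group. Energies, geometries and harmonic frequencies alike come from B3LYP-D3(BJ)/def2-SVP, gas phase; for both reaction energies the reactant side's energy is taken off the product side's: a difference between the separate, relaxed molecules of the two sides; in this class one molecule becomes two; each species counts as an ideal gas at 1 atm, 298.15 K. This step has an electronic reaction energy of -34.1 kcal/mol; in free energy it stands at -49.6 kcal/mol: a correction of -15.5 kcal/mol. One molecule ends as two, so vibration has turned into free motion: the entropy term alone comes to -13.1 kcal/mol; zero-point energy and thermal enthalpy make up the other -2.4 kcal/mol of the correction. Across all classes, over 8,144 computed steps in which one molecule becomes two (none larger than 24 non-hydrogen atoms), the middle one of the corrections is -15.1 kcal/mol; four in five stay between -17.1 kcal/mol and -13.3 kcal/mol; a step of an unknown class can go by this: take 15.1 kcal/mol off its electronic reaction energy, give or take 2.0 kcal/mol. The margin is too narrow for some kinds of splitting, though, which take off about 18 kcal/mol. In this one class 538 steps are counted: median correction -15.3 kcal/mol, four fifths of them between -15.8 kcal/mol and -14.9 kcal/mol; the step told here stands inside that range. Knowing the class sharpens the estimate: take 15.3 kcal/mol off the electronic reaction energy of a further step to reach the one in free energy, margin 0.5 kcal/mol, as far as that range reaches from the median; a margin here is on the correction alone, not on the reaction energy's own accuracy. Here the rule by the count of molecules yields -49.2 kcal/mol and the calculation -49.6 kcal/mol: a gap of 0.4 kcal/mol, inside that rule's margin of 2.0 kcal/mol. With the class's median instead, -34.1 kcal/mol less 15.3 kcal/mol makes -49.4 kcal/mol, 0.2 kcal/mol away from the computed -49.6 kcal/mol, inside the class's margin of 0.5 kcal/mol; on this step the class's rule is the closer of the two.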